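Bonds to be made and broken, by atom label, in `Fc1ccccc1[C:10]1=[CH:2][C@@H:7]2[CH:9]=[CH:11][C@H:4]1[CH2:6][CH2:8]2>>Fc1ccccc1-[c:10]1[cH:2][cH:7][cH:9][cH:11][cH:4]1.[CH2:6]=[CH2:8]`.

The step drawn here, read from left to right, is a retro-Diels-Alder loss of an alkene from a bicyclooctadiene to an arene.

C7-C8 and C4-C6 break, and these are the two bonds lost outright. No new connection appears between atoms that were apart in the reactant: each bond that gains order joins atoms already bonded there. The reactant is a bicycle with C4 and C7 as its bridgeheads, each carrying one hydrogen, and three two-carbon bridges run between them. One bridge is saturated: the methylene carbons C6 and C8, with C6 on C4 and C8 on C7. Another is the double bond C2-C10, with C10 on C4 and C2 on C7. The remaining bridge is the double bond C11-C9, with C11 on C4 and C9 on C7.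

The one substituent on the bicycle is at C10: an ortho-fluorophenyl group, with the fluorine on the ring carbon next to the one bonded to C10. C2, C9 and C11 each carry one hydrogen. C4 is bonded directly to the aryl-bearing carbon; C7 is bonded to C2 and reaches C10 through it. The six carbons C4, C10, C2, C7, C9 and C11 make up a ring in the reactant.

C6-C8 rises to a double bond, and C6 and C8 each keep their two hydrogens. C7-C2, C7-C9, C10-C4 and C4-C11 gain double-bond character, while C2-C10 and C11-C9 go from drawn double bonds to ring bonds of the arene. New in the products are that six-carbon ring as a benzene ring, with C4 and C7 now bearing a hydrogen and two ring neighbours each, and ethene as a molecule of its own; the arene is ortho-fluorobiphenyl.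

Counted from the reactant at its lowest located minimum; in this class one molecule passes through the saddle point; all at B3LYP-D3(BJ)/def2-SVP in the gas phase, the geometries and harmonic frequencies too.

Added here is the change in zero-point energy, the energy that a molecule's vibrations keep even at absolute zero.

30.1 kcal/mol in electronic energy, 27.4 kcal/mol with zero-point energy: a correction of -2.7 kcal/mol.

Four in five of 113 counted reactions of the class show a correction from -3.0 kcal/mol to -2.5 kcal/mol, median -2.7 kcal/mol.

Among these reactions a correction of -2.7 kcal/mol brought the electronic barrier to the one with zero-point energy, within a margin of 0.3 kcal/mol, in at least four cases in five.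

Here: 27.4 kcal/mol with the median correction, 27.4 kcal/mol by the calculation: 0.0 kcal/mol apart, inside the margin.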